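The single change between the two structures is one group on the furan ring: a 3-furyl group in `O=c1onc(-c2ccc(-c3ccoc3)o2)o1` and a methoxy group in `COc1ccc(-c2noc(=O)o2)o1`. Both react in the same drawn way, `O=[c:5]1[o:4][n:7][c:6](-[c:2]2ccc(-c3ccoc3)o2)[o:8]1>>O=[C:5]=[O:4].c1cc(-c2cc[c:2]([N:7]=[C:6]=[O:8])o2)co1` for the 3-furyl member and `COc1cc[c:2](-[c:6]2[n:7][o:4][c:5](=O)[o:8]2)o1>>COc1cc[c:2]([N:7]=[C:6]=[O:8])o1.O=[C:5]=[O:4]` for the methoxy member. C2-N7 forms, and C2-C6, N7-O4 and C5-O8 break, with carbon dioxide leaving the five-membered ring. The varied group stands on the furan carbon across the ring oxygen from C2. That carbon is no reacting atom and is bonded to none.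

So what has to be known? Does a group placed there touch the barrier at all, and if it does, which of the four bonds differs between the members? Any answer needs a stated convention. Unless the sentence names something else, read every energy as electronic energy at ωB97M-V/def2-TZVP on geometries from B3LYP-D3(BJ)/def2-SVP in the gas phase and every barrier as measured from the reactant at its lowest located minimum. The barrier comes first. In the calculation, going from the 3-furyl member to the methoxy member lowers the barrier in electronic energy above the reactant at its lowest located minimum at ωB97M-V/def2-TZVP//B3LYP-D3(BJ)/def2-SVP in the gas phase by 1.2 kcal/mol, from 43.4 kcal/mol to 42.2 kcal/mol.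

A gap in energy still leaves the structures unseen, and these are what a sceptic asks for next. The bond orders are of Wiberg's kind, in the IAO basis, at B3LYP-D3(BJ)/def2-SVP. Where on the path does each saddle point stand? The transition state is central in both members. The atom of the furan ring that reacts is C2. The bonds to ask about are C2-N7 and C2-C6, then N7-O4 and C5-O8 in the other ring. How long is each? The saddle point shows C2-N7 at 2.08 Å and C2-C6 at 1.49 Å and N7-O4 at 1.96 Å and C5-O8 at 1.95 Å at the transition state of the 3-furyl member; its methoxy counterpart shows C2-N7 at 2.06 Å and C2-C6 at 1.48 Å and N7-O4 at 1.97 Å and C5-O8 at 1.86 Å at the transition state of the methoxy member. Side by side, the two members are about the same in the C2-N7 distance, the C2-C6 distance, the N7-O4 distance, the mean share of their change in bond order that the four forming and breaking bonds have made and the synchronicity, all at the transition state.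

How do the bonds stand against one another inside each structure? N7-O4 is further along than C2-N7 at the transition state of the 3-furyl member, and at the transition state of the 3-furyl member, C5-O8 is further along than C2-N7. C5-O8 and N7-O4 are about equally far along at the transition state of the 3-furyl member. The methoxy structure needs the same check. N7-O4 is further along than C2-N7 at the transition state of the methoxy member, and at the transition state of the methoxy member, C2-N7 is less advanced than C5-O8. N7-O4 and C5-O8 are about equally far along at the transition state of the methoxy member.

Where does each step end, once the two products have separated? The reaction energy in electronic energy between the separate, relaxed molecules of the two sides at ωB97M-V/def2-TZVP//B3LYP-D3(BJ)/def2-SVP in the gas phase for the methoxy member, -38.4 kcal/mol, is higher than that for the 3-furyl member, -39.5 kcal/mol. A careful reader also wants the barriers from the functional of the geometries. The barrier in electronic energy above the reactant at its lowest located minimum at B3LYP-D3(BJ)/def2-SVP in the gas phase for the methoxy member, 38.1 kcal/mol, is lower than that for the 3-furyl member, 39.3 kcal/mol. One bond is left to set side by side: C5-O8. C5-O8 at the transition state of the 3-furyl member, 1.95 Å, is longer than that bond at the transition state of the methoxy member, 1.86 Å. Does the barrier go along with the C5-O8 distance here? In this pair the lower barrier in electronic energy above the reactant at its lowest located minimum at ωB97M-V/def2-TZVP//B3LYP-D3(BJ)/def2-SVP in the gas phase goes with the shorter C5-O8 distance at the transition state.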